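A naphthalene and a pyrazole sit on either side of the moving bond in `c12ccc[cH:6][c:2]1[c:3](-[n:9]1[c:5]3[CH2:1]C[C@H](C(=O)O)Cc3c[n:4]1)[cH:8]cc2`, case A: pyrazole nitrogen N9 carries C3 of the naphthalene, and the pyrazole shares an edge with a saturated carbon ring bearing a carboxylic acid group. An indole and a quinazoline take those places in `c1cc[cH:10][c:14]2c1n(C)[cH:13][c:12]2-[c:18]1[n:11]c(N2CCN(CC2)C)nc2[c:16]1[cH:15]ccc2`, case B: C12 of the indole, whose ring nitrogen carries a methyl group, is bonded to C18 of the quinazoline, and a methylpiperazine hangs on the quinazoline carbon between its ring nitrogens. Each shows a turn about the bond that joins two aromatic rings, by way of the flat form. Alike in the drawings is the layout at the axis: each end of each axis sits in a fused ring system. Unlike is the axis itself, nitrogen to carbon in case A and carbon to carbon in case B, and the seat of the ring nitrogen beside it, on the pyrazole in case A and on the quinazoline in case B. Behind both geometries and energies stands a neural network potential, OrbMol v2. Of the four atoms beside the axis of case A, C2 belongs to a fused ring, C8 bears a hydrogen, C5 belongs to a fused ring and N4 is bare. The hydrogens to watch are H6 on the naphthalene carbon bonded to C2, H8 on C8, and H1 on the saturated carbon bonded to C5. In the flat form of case A C5 lines up with C8, and N4 with C2. On the side of C5 and C8 each partner brings a hydrogen; on the side of N4 and C2, only H6 comes forward, toward the ring nitrogen. The twist of one ring against the other of case A goes from about 65° in the form it leaves to 5° at the saddle point and to about 80° in the form it reaches. At the transition state, where C5 of case A meets C8, H1···H8 is down to 1.85 Å. Where N4 of case A passes C2, N4···H6 closes to 2.06 Å in the transition structure. N9-C3 of case A is 1.42 Å in the form it leaves, 1.44 Å in the transition structure and 1.42 Å in the form it reaches. At the transition state the angle C5-N9-C3 of case A comes to 130°; it is 127° in the form it leaves and 126° in the form it reaches. Values are gas-phase electronic energy, measured from the starting form. The passage through the plane costs a barrier of 10.1 kcal/mol for case A. A single starting conformer stands behind each barrier. End minus start of case A is 0.2 kcal/mol, too little to call one the lower. The potential imitates ωB97M-V/def2-TZVPD. Of the four atoms beside the axis of case B, C16 belongs to a fused ring, N11 is bare, C14 belongs to a fused ring and C13 bears a hydrogen. Here the hydrogens to watch are H10 on the indole carbon bonded to C14, H13 on C13, and H15 on the quinazoline carbon bonded to C16. At the transition state C14 of case B faces N11 and C13 faces C16. On the side of C13 and C16 each partner again brings a hydrogen; on the side of C14 and N11, H10 comes forward toward the ring nitrogen. At the transition state the twist of one ring against the other of case B comes to 3°; it is about 30° in the form it leaves and about 40° in the form it reaches. At the transition state, where C14 of case B meets N11, H10···N11 is down to 2.37 Å. Where C13 of case B passes C16, H13···H15 closes to 1.75 Å in the transition structure. C12-C18 of case B goes from 1.46 Å in the form it leaves to 1.47 Å in the transition structure and to 1.47 Å in the form it reaches. In the form it leaves the angle C12-C18-N11 of case B is 116°, at the saddle point 114°, in the form it reaches 116°. The same passage comes to a barrier of 3.7 kcal/mol for case B. A single transition state was found for each molecule, and others may exist. The end of case B lies at 0.2 kcal/mol against the start, which counts as level. The barrier of case A is 6.4 kcal/mol higher than that of case B. The drawings set the partners at each axis apart: a pyrazole nitrogen and a naphthalene carbon on one hand, an indole carbon and a quinazoline carbon on the other. These are different molecules, so a gap in barrier need not come from the axis alone.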